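`[BH3-:1][NH3+:9].C[C:3](CC1CC1)=[O:6]>>[BH2:1][NH2:9].C[C@@H:3](CC1CC1)[OH:6]` and `[BH3-:1][NH3+:9].C[C:3](CC1OCCO1)=[O:6]>>[BH2:1][NH2:9].C[C@@H:3](CC1OCCO1)[OH:6]`.

One class holds both reactions shown: taken from left to right as drawn, either one is a transfer of two hydrogens from an amine borane to a carbonyl group.

Both reactions share one amine borane on the left-hand side, with B1 bonded to N9, H1 on B1 and H9 on N9, and formal charges on B1 and N9. Its partner in both is a ketone, with C3 doubly bonded to O6 and carrying a methyl group and a methylene group. On the right-hand side stand an uncharged boron-nitrogen compound, which has lost H9 and H1, and a secondary alcohol. The new bonds are H1-C3 and H9-O6; B1-H1 and H9-N9 are gone, and C3-O6 drops to a single bond. The cyclopropyl member and the 1,3-dioxolan-2-yl member differ in one group. In the cyclopropyl member it is a three-membered carbon ring; in the 1,3-dioxolan-2-yl member it is a five-membered ring holding two oxygen atoms, attached through the carbon that stands between them. On each side of either reaction this group sits on the methylene carbon bonded to C3, so it stands on no atom whose bonds change and next to none: one methylene carbon lies between it and C3.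

Either member's reaction energy is a difference between the separate, relaxed molecules of the two sides: right-hand side less left-hand side; the same structures, those optimised at B3LYP-D3(BJ)/def2-SVP, are used at both levels; which member has the lower, that is the more negative, reaction energy is said only for differences above 1.0 kcal/mol; the four reaction energies are electronic energies, computed for the gas phase. The cyclopropyl member's reaction energy at M06-2X/def2-TZVP amounts to -22.0 kcal/mol, the 1,3-dioxolan-2-yl member's to -23.8 kcal/mol; the two differ by 1.8 kcal/mol, with the 1,3-dioxolan-2-yl member the lower. The cyclopropyl member has a reaction energy of -19.7 kcal/mol at ωB97M-V/def2-TZVP, the 1,3-dioxolan-2-yl member one of -21.4 kcal/mol: a difference of 1.7 kcal/mol, and the 1,3-dioxolan-2-yl member lies lower. Subtracting the cyclopropyl member's reaction energy from the 1,3-dioxolan-2-yl member's gives the energy of a formal exchange: the 1,3-dioxolan-2-yl member's reaction forwards, the cyclopropyl member's backwards. Putting ωB97M-V/def2-TZVP in place of M06-2X/def2-TZVP shifts the cyclopropyl member's reaction energy by +2.3 kcal/mol and the 1,3-dioxolan-2-yl member's by +2.4 kcal/mol; the difference was -1.8 kcal/mol and becomes -1.7 kcal/mol: a change of 0.1 kcal/mol. From 249 reactions of this class 271 pairs were formed and counted: this change of level shifts a reaction energy by 2.3 kcal/mol and the difference within a pair by 0.1 kcal/mol, median sizes; in eight pairs out of ten the difference changes by at most 0.3 kcal/mol; a lower member is named at M06-2X/def2-TZVP in 196 pairs; at ωB97M-V/def2-TZVP that member stays lower in 191, gives way in none, and the call is too close in 5; that count includes this pair. In the case of one more pair from this class, the difference at ωB97M-V/def2-TZVP can be put equal to the one at M06-2X/def2-TZVP, a rule that is off by 0.3 kcal/mol or less eight times out of ten; of the 196 ranked pairs the ranking survives in 191; for a single reaction energy the median shift is 2.3 kcal/mol, two times the difference's 0.1 kcal/mol or more; whether either level is right in itself, these counts do not say. Held against that rule, this pair's difference changes by 0.1 kcal/mol, within the rule's 0.3 kcal/mol; the ranking is the same both times: the 1,3-dioxolan-2-yl member lies lower at M06-2X/def2-TZVP and at ωB97M-V/def2-TZVP.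

How often such an estimate holds was counted on some computed cases of the class; for further cases it may hold less often.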